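`C[C:4]1=[CH:3][S:7][C@H:9]1Oc1ccccc1`

Note to self, ring opening pair: one change only, the phenoxy group on C9 is swapped for an isopropoxy group. Everything else in the two molecules is identical. The phenoxy member as drawn: `C[C:4]1=[CH:3][S:7][C@H:9]1Oc1ccccc1>>C/[C:4]([CH:3]=[S:7])=[CH:9]\Oc1ccccc1`. The isopropoxy member as drawn: `CC(C)O[C@@H:9]1[C:4](C)=[CH:3][S:7]1>>CC(C)O/[CH:9]=[C:4](\C)[CH:3]=[S:7]`. Each reactant is a ring of four atoms, C3, C4, S7 and C9, with a methyl group on C4 and the oxygen group on C9.

Reading the drawings, S7-C9 breaks and the ring opens to a chain. S7-C3 rises to a double bond, C4-C9 rises to a double bond, and C3-C4 drops to a single bond. The varied group sits directly on C9, one end of the breaking bond, and it is attached there through oxygen in both members.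

Open questions for this pair: how high is each barrier, what charge sits on each end of the breaking bond at the saddle point, and where does each member end up?

Start with the energies. Unless something else is named, an energy here is an electronic energy at ωB97M-V/def2-TZVP on geometries from B3LYP-D3(BJ)/def2-SVP in the gas phase and a barrier is counted from the reactant at its lowest located minimum. In the calculation, from the isopropoxy member to the phenoxy member the barrier in electronic energy above the reactant at its lowest located minimum at ωB97M-V/def2-TZVP//B3LYP-D3(BJ)/def2-SVP in the gas phase goes up by 1.8 kcal/mol, from 14.4 kcal/mol to 16.2 kcal/mol.

Now the two transition states, side by side. For this part, the bond orders are of Wiberg's kind, in the IAO basis and the charges are IAO charges, at B3LYP-D3(BJ)/def2-SVP. Position on the path comes next: the transition state is central in both members.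

The varied group stands on C9. What charge does that atom carry? Computed, the charge on C9 at the transition state of the isopropoxy member, 0.16 e, and that at the transition state of the phenoxy member, 0.15 e, are about the same. The other end of the breaking bond is S7, and its charge is the next thing to check. Here the charge on S7 at the transition state of the isopropoxy member, -0.19 e, is more negative than that at the transition state of the phenoxy member, -0.15 e.

Now the end of the step, the open chain in each case. For the two chains, the reaction energy in electronic energy between the reactant and the product, each at its lowest located minimum at ωB97M-V/def2-TZVP//B3LYP-D3(BJ)/def2-SVP in the gas phase for the isopropoxy member, -9.6 kcal/mol, is lower than that for the phenoxy member, -7.1 kcal/mol.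

One final look at the two barriers, this time straight from the geometry calculation: the barrier in electronic energy above the reactant at its lowest located minimum at B3LYP-D3(BJ)/def2-SVP in the gas phase for the isopropoxy member, 8.8 kcal/mol, and that for the phenoxy member, 9.5 kcal/mol, are about the same.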